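`CC(C)(C)[S:2][O:3][CH2:9][C:7]#[C:8]C1OCCO1`

A: The bonds of this step change in a ring of five reacting atoms at the saddle point, S2, O3, C9, C7 and C8: `CC(C)(C)[S:2][O:3][CH2:9][C:7]#[C:8]C1OCCO1>>CC(C)(C)[S@@:2](=[O:3])[C:8](C1OCCO1)=[C:7]=[CH2:9]`.

B: Walk me round the left side. What is joined to what?

A: A tert-butyl group stands on S2, S2 is bonded to O3, O3 to the methylene carbon C9, and C9 to C7. C7 and C8 share the triple bond, and C8 carries the ring with two oxygens. On the right, S2 is bonded to C8, O3 is bonded to S2 alone, and C8, C7 and C9 make a chain of two double bonds.

B: Which bonds are made and which are lost?

A: C8-S2 forms and C9-O3 breaks. O3-S2 rises to a double bond. C7-C9 rises to a double bond. C8-C7 is drawn triple on the left and double on the right.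

B: And the name of the step?

A: The step drawn here, read from left to right, is a [2,3]-sigmatropic rearrangement of a propargylic sulfenate to an allenyl sulfoxide.

B: Where do the structures come from?

A: The saddle point and the minima on both sides were optimised at B3LYP-D3(BJ)/def2-SVP. Every other level here is a single point on those geometries.

B: Two questions stay open, then. How high is the barrier at the geometry's own level, and how far does that number differ at the others?

A: For what comes, the level is B3LYP-D3(BJ)/def2-SVP in the gas phase, the energies are given in electronic energy and a barrier is counted from the reactant at its lowest located minimum, unless something else is named. The calculation finds an 18.4 kcal/mol barrier at B3LYP-D3(BJ)/def2-SVP in the gas phase, in electronic energy, above the reactant at its lowest located minimum.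

B: Start the others with the level nearest in name.

A: Its single point has a 22.4 kcal/mol barrier at B3LYP/def2-SVP//B3LYP-D3(BJ)/def2-SVP in the gas phase, in electronic energy, above the reactant at its lowest located minimum.

B: And the remaining three, one functional after another?

A: Next in line stands a 20.3 kcal/mol barrier at M06-2X/def2-TZVP//B3LYP-D3(BJ)/def2-SVP in the gas phase, in electronic energy, above the reactant at its lowest located minimum. Then comes a 12.6 kcal/mol barrier at PBE0-D3(BJ)/def2-TZVP//B3LYP-D3(BJ)/def2-SVP in the gas phase, in electronic energy, above the reactant at its lowest located minimum. The remaining single point carries a 17.7 kcal/mol barrier at ωB97X-D/def2-TZVP//B3LYP-D3(BJ)/def2-SVP in the gas phase, in electronic energy, above the reactant at its lowest located minimum.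

B: Now the two ends of the step, in the same order of levels. What separates the sulfenate from the sulfoxide?

A: The geometry's own level has a 1.0 kcal/mol reaction energy at B3LYP-D3(BJ)/def2-SVP in the gas phase, in electronic energy, between the reactant and the product, each at its lowest located minimum. Next stands a 4.5 kcal/mol reaction energy at B3LYP/def2-SVP//B3LYP-D3(BJ)/def2-SVP in the gas phase, in electronic energy, between the reactant and the product, each at its lowest located minimum. Then comes a -2.4 kcal/mol reaction energy at M06-2X/def2-TZVP//B3LYP-D3(BJ)/def2-SVP in the gas phase, in electronic energy, between the reactant and the product, each at its lowest located minimum. After that the calculation has a -10.0 kcal/mol reaction energy at PBE0-D3(BJ)/def2-TZVP//B3LYP-D3(BJ)/def2-SVP in the gas phase, in electronic energy, between the reactant and the product, each at its lowest located minimum. The remaining single point carries a -7.0 kcal/mol reaction energy at ωB97X-D/def2-TZVP//B3LYP-D3(BJ)/def2-SVP in the gas phase, in electronic energy, between the reactant and the product, each at its lowest located minimum.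

B: Back to the saddle point. How far does each barrier stand from the geometry's own value?

A: Going from B3LYP-D3(BJ)/def2-SVP to B3LYP/def2-SVP//B3LYP-D3(BJ)/def2-SVP, in electronic energy in the gas phase, raises the barrier, counted from the reactant at its lowest located minimum, by 4.0 kcal/mol.

B: And the next one?

A: Going from B3LYP-D3(BJ)/def2-SVP to M06-2X/def2-TZVP//B3LYP-D3(BJ)/def2-SVP, in electronic energy in the gas phase, raises the barrier, counted from the reactant at its lowest located minimum, by 1.9 kcal/mol.

B: The third?

A: Going from B3LYP-D3(BJ)/def2-SVP to PBE0-D3(BJ)/def2-TZVP//B3LYP-D3(BJ)/def2-SVP, in electronic energy in the gas phase, lowers the barrier, counted from the reactant at its lowest located minimum, by 5.8 kcal/mol.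

B: And the remaining one?

A: Going from B3LYP-D3(BJ)/def2-SVP to ωB97X-D/def2-TZVP//B3LYP-D3(BJ)/def2-SVP, in electronic energy in the gas phase, moves the barrier, counted from the reactant at its lowest located minimum, by 0.7 kcal/mol: the two values count as about the same.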